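What stands on the reacting atoms before anything moves? The drawing is the only evidence so far: `CO[C:5](=O)[C@@:7]1(C)[CH:2]=[CH:9][C:6](c2cccc(F)c2)=[CH:3]1>>CO[C:5](=O)[C@@H:2]1[C:7](C)=[CH:3][C:6](c2cccc(F)c2)=[CH:9]1`. C7 is the one saturated carbon of the five-membered ring, and it carries a methyl group and the ester group, whose carbonyl carbon is C5. Its ring neighbours C2 and C3 each carry one hydrogen. The fluorophenyl group stands on C6, which is bonded to neither C7 nor C2.

As drawn, from left to right, this step is a [1,5]-sigmatropic shift of an acyl group around a cyclopentadiene ring.

What must the bonds do? C5-C2 forms and C5-C7 breaks. C7-C3 rises to a double bond and C9-C6 rises to a double bond, while C2-C9 drops to a single bond and C6-C3 drops to a single bond.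

How high should this climb be? The forecaster reasoned that the carbonyl carbon could accept electron density from the ring while it bridged C7 and C2. That bridging should keep the migration clear of anything like a free cation or radical. The barrier should then sit beneath that of a methyl shift and that of a hydrogen shift in a comparable ring. The forecaster thought the fluorophenyl group would alter the numbers only slightly.

And the energy of the whole step? The forecaster reasoned that the product would gain a more substituted alkene, with the methyl group on a double bond. It also reasoned that the ester would gain from sitting on a tertiary carbon in place of a quaternary one. The shift should therefore run downhill.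

Any number needs a zero and a level. Barriers are counted from the reactant at its lowest located minimum; unless something else is named they are given in electronic energy, in the gas phase, at ωB97M-V/def2-TZVP//B3LYP-D3(BJ)/def2-SVP. The saddle point of this shift stands at a 31.0 kcal/mol barrier in electronic energy above the reactant at its lowest located minimum at ωB97M-V/def2-TZVP//B3LYP-D3(BJ)/def2-SVP in the gas phase. The blind forecast of 23.0 kcal/mol for the barrier in electronic energy above the reactant at its lowest located minimum at ωB97M-V/def2-TZVP//B3LYP-D3(BJ)/def2-SVP in the gas phase lies 8.0 kcal/mol under the calculated value.

From where else can the count begin? The path has a minimum at its reactant end, and the calculation gives a 30.9 kcal/mol barrier in electronic energy above the minimum at the reactant end of the path at ωB97M-V/def2-TZVP//B3LYP-D3(BJ)/def2-SVP in the gas phase.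

How much depends on the method? Keeping the structures of the saddle point and of the minima on both sides as B3LYP-D3(BJ)/def2-SVP gave them, the barrier in electronic energy above the reactant at its lowest located minimum in the gas phase is 28.4 kcal/mol at B3LYP-D3(BJ)/def2-SVP, 29.6 kcal/mol at M06-2X/6-311+G(d,p), 30.9 kcal/mol at ωB97X-D/6-311+G(d,p), 30.0 kcal/mol at ωB97X-D/def2-SVP and 31.0 kcal/mol at ωB97M-V/def2-TZVP. Three shifts can be stated against the geometry's own level. Of these, going from B3LYP-D3(BJ)/def2-SVP to M06-2X/6-311+G(d,p)//B3LYP-D3(BJ)/def2-SVP, in electronic energy in the gas phase, raises the barrier, counted from the reactant at its lowest located minimum, by 1.2 kcal/mol. Next, going from B3LYP-D3(BJ)/def2-SVP to ωB97X-D/def2-SVP//B3LYP-D3(BJ)/def2-SVP, in electronic energy in the gas phase, raises the barrier, counted from the reactant at its lowest located minimum, by 1.6 kcal/mol. And going from B3LYP-D3(BJ)/def2-SVP to ωB97X-D/6-311+G(d,p)//B3LYP-D3(BJ)/def2-SVP, in electronic energy in the gas phase, raises the barrier, counted from the reactant at its lowest located minimum, by 2.5 kcal/mol.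

Where does the step lead? The path ends with a reaction energy of -2.5 kcal/mol in electronic energy between the minima at the two ends of the path at ωB97M-V/def2-TZVP//B3LYP-D3(BJ)/def2-SVP in the gas phase. The geometry's own level has a reaction energy of -3.6 kcal/mol in electronic energy between the minima at the two ends of the path at B3LYP-D3(BJ)/def2-SVP in the gas phase. The calculation also yields a reaction energy of -3.2 kcal/mol in electronic energy between the separate, relaxed molecules of the two sides at ωB97M-V/def2-TZVP//B3LYP-D3(BJ)/def2-SVP in the gas phase. The blind forecast of -4.0 kcal/mol for the reaction energy in electronic energy between the separate, relaxed molecules of the two sides at ωB97M-V/def2-TZVP//B3LYP-D3(BJ)/def2-SVP in the gas phase lies 0.8 kcal/mol under the calculated value and counts as a hit.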